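`C/C=C(N)/[CH:9]=[N:8]\C.[H][H]`

Two bonds have to be made, C9-Ha and N8-Hb. One has to be broken, Hb-Ha. A fourth, C9-N8, is drawn double in the starting material and drops to a single bond in the product. That is all the drawing tells, and a sceptic asks for the rest.

The partners are `C/C=C(N)/[CH:9]=[N:8]\C` and `[H][H]`, and the product is `C/C=C(\N)[CH2:9][NH:8]C`. C9 is the carbon of the imine group and N8 its nitrogen, which carries a methyl group. C9 is also bonded to the carbon that bears the amino group and the neighbouring carbon-carbon double bond; that part of the molecule is drawn the same on both sides of the arrow. The two hydrogen atoms end up on neighbouring atoms, Ha on C9 and Hb on N8. The reacting atoms C9, N8, Hb and Ha form a ring of four atoms at the transition state.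

What has to be known? How high is the barrier? Where on the path does the transition state lie? Does the path run in one stage or in several? And at the transition state, how does the bond being broken compare with each of the bonds being made?

Such questions need a yardstick. For the bonds, the charges are IAO charges and the bond orders are of Wiberg's kind, in the IAO basis. For the energies, barriers are counted from the complex of the two partners; unless something else is named they are given in electronic energy, in the gas phase, at B3LYP-D3(BJ)/def2-SVP.

Begin at the reactant end and look at the four atoms of the ring: how close do the hydrogen atoms stand to C9 and N8, and what is left of the link between them? The calculation finds that at 3% of the stretch of the path in which the bonds change the electronic energy at B3LYP-D3(BJ)/def2-SVP in the gas phase is 39.4 kcal/mol above the complex of the two partners, with C9-Ha at 1.93 Å (bond order 0.02), N8-Hb at 1.92 Å (0.01), Hb-Ha at 0.77 Å (0.81).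

Next comes the shape of the route. In the calculation, the path runs in one stage. As to the position of the top, the transition state lies at 52% of the stretch of the path in which the bonds change, and judged by how far the bond changes have come, the transition state is central.

The matter of height can now be taken up. The saddle point stands on a barrier in electronic energy above the complex of the two partners at B3LYP-D3(BJ)/def2-SVP in the gas phase that comes to 76.4 kcal/mol. A sceptic asks whether a second method, applied to the same geometries, tells something else; it yields a barrier in electronic energy above the complex of the two partners at ωB97M-V/def2-TZVP//B3LYP-D3(BJ)/def2-SVP in the gas phase that comes to 76.2 kcal/mol.

Now the bonds at the top. For the carbon side, Hb-Ha is further along than C9-Ha at the transition state. For the nitrogen side, at the transition state, Hb-Ha is further along than N8-Hb. Where along the route does each bond pass its midpoint? The computed bond orders say that Hb-Ha is half changed at 35% of the stretch of the path in which the bonds change. For the two new bonds, C9-Ha is half changed at 60% of that stretch, and N8-Hb is half changed at 68% of that stretch.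

What remains is the product end. There the things to look at are the same three distances: the hydrogen atoms against their new neighbours, and against each other. On that side of the saddle point, at 93% of the stretch of the path in which the bonds change the electronic energy at B3LYP-D3(BJ)/def2-SVP in the gas phase is 27.7 kcal/mol above the complex of the two partners, with C9-Ha at 1.29 Å (bond order 0.87), N8-Hb at 1.08 Å (0.78), Hb-Ha at 1.50 Å (0.01).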